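`c1cncc([C:5]([CH:6]=[C:9]=[O:4])=[O:8])c1.FC(F)(F)[CH:10]=[O:3]`

Notes to self on the ketene step. C5 carries the pyridine ring and the ketone oxygen O8. C6 sits next to it, bears one hydrogen and links C5 to the ketene carbon C9, which is double-bonded to O4. On the partner, the aldehyde carbon C10 bears the trifluoromethyl group and the oxygen O3.

The step as drawn: `c1cncc([C:5]([CH:6]=[C:9]=[O:4])=[O:8])c1.FC(F)(F)[CH:10]=[O:3]>>FC(F)(F)[C@@H:10]1[O:8][C:5](c2cccnc2)=[CH:6][C:9](=[O:4])[O:3]1`.

As drawn, from left to right, this step is a [4+2] cycloaddition of an alpha-oxoketene with a carbonyl compound to a 1,3-dioxin-4-one.

Two bonds form: O8-C10 and C9-O3. The new ring has six atoms: O8, C5, C6, C9, O3 and C10. C5-C6 gains double-bond character. O8-C5 drops to a single bond. C6-C9 drops to a single bond. C10-O3 drops to a single bond.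

The forecaster reasoned that the trifluoromethyl group made C10 strongly electrophilic. It thought the pyridine ring would slightly lower the donor strength of O8. The forecaster judged the ketene partner very reactive, and it expected that to outweigh the pull of the ring on the barrier.

The forecaster argued that two strong carbon-oxygen sigma bonds would replace the carbon-oxygen pi bond of the aldehyde and the carbon-carbon pi bond of the ketene. It expected relief from the cumulated ketene and a conjugated unit in the new ring to count in the same direction. It expected the trifluoromethyl group to cost something in eclipsing, and it judged the reaction energy clearly negative on balance.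

So how high is the climb? The level is ωB97M-V/def2-TZVP//B3LYP-D3(BJ)/def2-SVP in the gas phase and the energies are given in electronic energy, unless something else is named; a barrier is counted from the separated molecules.

The calculation gives a barrier in electronic energy above the separated molecules at ωB97M-V/def2-TZVP//B3LYP-D3(BJ)/def2-SVP in the gas phase that comes to 2.9 kcal/mol.

The blind forecast of 11.0 kcal/mol for the barrier in electronic energy above the separated molecules at ωB97M-V/def2-TZVP//B3LYP-D3(BJ)/def2-SVP in the gas phase came out 8.1 kcal/mol too high.

Now the other kinds of energy for the same saddle point. Zero-point energy is the vibrational energy that molecules keep even at absolute zero. Counting it brings a barrier in electronic energy with zero-point energy above the separated molecules at ωB97M-V/def2-TZVP//B3LYP-D3(BJ)/def2-SVP in the gas phase that comes to 4.5 kcal/mol. Enthalpy comes next, with a barrier in enthalpy above the separated molecules at ωB97M-V/def2-TZVP//B3LYP-D3(BJ)/def2-SVP in the gas phase that comes to 3.9 kcal/mol. Free energy then brings a barrier in free energy (harmonic, 1 atm) above the separated molecules at ωB97M-V/def2-TZVP//B3LYP-D3(BJ)/def2-SVP in the gas phase that comes to 17.5 kcal/mol. Redoing the low modes yields a barrier in free energy (low modes after Grimme, 1 atm) above the separated molecules at ωB97M-V/def2-TZVP//B3LYP-D3(BJ)/def2-SVP in the gas phase that comes to 18.5 kcal/mol. The standard state is the last switch, and it yields a barrier in free energy (harmonic, 1 M) above the separated molecules at ωB97M-V/def2-TZVP//B3LYP-D3(BJ)/def2-SVP in the gas phase that comes to 15.6 kcal/mol. For the low-mode treatment the same switch yields a barrier in free energy (low modes after Grimme, 1 M) above the separated molecules at ωB97M-V/def2-TZVP//B3LYP-D3(BJ)/def2-SVP in the gas phase that comes to 16.7 kcal/mol.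

And where does the step lead? The path closes on a reaction energy of -26.4 kcal/mol in electronic energy between the minima at the two ends of the path at ωB97M-V/def2-TZVP//B3LYP-D3(BJ)/def2-SVP in the gas phase. The same two minima show a reaction energy of -25.8 kcal/mol in electronic energy between the minima at the two ends of the path at B3LYP-D3(BJ)/def2-SVP in the gas phase. The separated molecules show a reaction energy of -33.5 kcal/mol in electronic energy between the separate, relaxed molecules of the two sides at ωB97M-V/def2-TZVP//B3LYP-D3(BJ)/def2-SVP in the gas phase. The blind forecast of -29.0 kcal/mol for the reaction energy in electronic energy between the separate, relaxed molecules of the two sides at ωB97M-V/def2-TZVP//B3LYP-D3(BJ)/def2-SVP in the gas phase came out 4.5 kcal/mol too high.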